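`CC(C)(C)[N:6]=[N+:8]=[N-:7].C[C:4]#[C:5]Br`

A tert-butyl group sits on N6 of the azide, a methyl group on C4 of the alkyne and a bromine on C5, as the drawing shows: `CC(C)(C)[N:6]=[N+:8]=[N-:7].C[C:4]#[C:5]Br>>CC(C)(C)[n:6]1[n:8][n:7][c:4](C)[c:5]1Br`. As drawn, from left to right, this step is a 1,3-dipolar cycloaddition of an azide to an alkyne. Take the azide, `CC(C)(C)[N:6]=[N+:8]=[N-:7]`. Its three nitrogens form an open chain, N6, N8, N7, joined by two double bonds. N8, in the middle, carries the positive formal charge and N7, at the free end, the negative one. N6 is the one nitrogen with a substituent: its neighbour outside the chain is the central carbon of the tert-butyl group, a carbon with three methyl groups and no hydrogen. The triple bond of the alkyne, `C[C:4]#[C:5]Br`, joins C4 and C5, and each of these carbons carries one substituent: the methyl group on C4, the bromine on C5. Neither carbon has a hydrogen. Two bonds form. N6, the nitrogen with the tert-butyl group, joins C5, the carbon with the bromine, and that is the new bond N6-C5. N7, the bare end of the azide, joins C4, the carbon with the methyl group, and that is the new bond N7-C4. The product, `CC(C)(C)[n:6]1[n:8][n:7][c:4](C)[c:5]1Br`, has a new five-membered ring of N6, N8, N7, C4 and C5, drawn with no formal charges. In it the tert-butyl group stands on N6, the bromine on C5 and the methyl group on C4, while N8 and N7 carry no substituent. The bonds N6-N8, N8-N7 and C5-C4, drawn as two double bonds and a triple bond in the reactants, are now bonds of that ring. Every atom of the two reactants stays in the product. Both barriers are electronic energies in the gas phase, counted from the separated molecules, on geometries from B3LYP-D3(BJ)/def2-SVP. From B3LYP/def2-SVP to B3LYP-D3(BJ)/def2-SVP this step's barrier goes from 24.0 kcal/mol to 16.3 kcal/mol: by -7.7 kcal/mol. Its class, 131 steps computed alike, has a median of -6.6 kcal/mol for that change, with eight of ten from -8.0 kcal/mol to -5.2 kcal/mol: this step lies inside that span. For a next step of this class computed alike: add the class's median to the barrier at B3LYP/def2-SVP and allow for 1.4 kcal/mol: in eight of ten or more of these steps the sum lay that near the barrier at B3LYP-D3(BJ)/def2-SVP. For this step too the sum came within the allowance: 17.4 kcal/mol, 1.1 kcal/mol from its barrier at B3LYP-D3(BJ)/def2-SVP; taken as it is, the barrier at B3LYP/def2-SVP misses that at B3LYP-D3(BJ)/def2-SVP by 7.7 kcal/mol; this step is itself among the 131 steps counted.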